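Can you walk me through this step, `c1(C2=C(O)/C(=C/c3ccc([c:7]c3)OC[CH:9]=[CH2:5])OC2=O)ccc(c(c1)O)O>>c12ccc(c[c:7]1[CH2:5][CH:9]CO2)/C=C1\OC(=O)C(c2cc(c(cc2)O)O)=C1O`?

Begin with the bonds. C5-C7 has to form, and C5-C9 drops to a single bond. The drawing shows no bond that breaks.

Now the atoms around them. Which atom carries the unpaired electron, and what links it to C5? In the reactant, the unpaired electron stands on C7, a carbon of the benzene ring. Its neighbour in that ring bears an oxygen, which is joined to a methylene group, and that methylene group is joined to C9. C5 is the terminal carbon of the double bond. So C7 and C5 are linked through the ring carbon, the oxygen, the methylene group and C9, and the new bond closes a ring. Para to that oxygen, the benzene ring bears the alkene link to the lactone ring. In the product, the unpaired electron stands on C9.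

This is a six-membered ring closure by an aryl radical on an allyl group.

How far apart are C5 and C7 at the transition state, and how much has C5-C9 stretched? The optimised alkene has C5-C9 at 1.32 Å at the start of the path. The saddle point of this step has C5-C7 measuring 2.32 Å in the transition state, alongside C5-C9 measuring 1.35 Å at the saddle point. The finished ring has C5-C7 of length 1.51 Å at the end of the path, alongside C5-C9 measuring 1.48 Å at the product end.

What does all this cost, and where does the step finish? One convention comes with the answer: barriers start from the minimum on the reactant side, as gas-phase free energy (298 K, 1 atm, Grimme's treatment of low modes). A neural network potential named OrbMol v2 supplied energies and geometries. This step has a barrier that comes to 6.7 kcal/mol. For the energy balance, the computation shows a reaction energy of -37.4 kcal/mol between the path's two minima. The path was followed from one starting conformer. The potential was trained to match ωB97M-V in def2-TZVPD.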